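`O=[N+]([O-])/[CH:2]=[CH:1]/[CH:3]=[CH2:4].O=C1OCC[C:5]1=[CH2:9]`

I start with what sits on the reacting atoms. C2 carries the nitro group and is doubly bonded to C1. C3 joins C1 to C4, and C4 is a bare methylene end. In the other molecule, C9 is a methylene end, doubly bonded to C5. C5 sits in a five-membered ring, right beside the carbonyl carbon of the ester group. The reaction as drawn is `O=[N+]([O-])/[CH:2]=[CH:1]/[CH:3]=[CH2:4].O=C1OCC[C:5]1=[CH2:9]>>O=C1OCC[C@:5]12[CH2:4][CH:3]=[CH:1][C@@H:2]([N+](=O)[O-])[CH2:9]2`. I see two new bonds: C4-C5 forms and C2-C9 forms. C5-C9, C4-C3 and C1-C2 each drop to a single bond. C3-C1 rises to a double bond. A six-membered ring closes, and C5 ends up in both rings. The step drawn here, read from left to right, is a Diels-Alder reaction.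

What would the structures lead one to expect? The forecaster reasoned that the nitro group and the ester carbonyl would make both partners electron-poor. It thought that this would deny the transition state any strong stabilisation and push the barrier up. For the reaction energy, the forecaster reasoned that trading two pi bonds for two sigma bonds would release a great deal of energy. It expected the spiro carbon and the lost conjugation of the nitro group to trim that release.

Now I need an energy, and I take the barrier first. Energies are given in electronic energy at ωB97M-V/def2-TZVP//B3LYP-D3(BJ)/def2-SVP in the gas phase and a barrier is counted from the separated molecules, unless something else is named. The calculation gives a 17.2 kcal/mol barrier above the separated molecules, in electronic energy at ωB97M-V/def2-TZVP//B3LYP-D3(BJ)/def2-SVP in the gas phase. On the barrier, the blind forecast of 22.0 kcal/mol for the barrier in electronic energy above the separated molecules at ωB97M-V/def2-TZVP//B3LYP-D3(BJ)/def2-SVP in the gas phase lies 4.8 kcal/mol over the calculated value.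

That is one number for one saddle point, so I change the kind of energy. Zero-point energy brings a 19.0 kcal/mol barrier above the separated molecules, in electronic energy with zero-point energy at ωB97M-V/def2-TZVP//B3LYP-D3(BJ)/def2-SVP in the gas phase. Enthalpy brings an 18.2 kcal/mol barrier above the separated molecules, in enthalpy at ωB97M-V/def2-TZVP//B3LYP-D3(BJ)/def2-SVP in the gas phase. Next I reach a 32.6 kcal/mol barrier above the separated molecules, in free energy (harmonic, 1 atm) at ωB97M-V/def2-TZVP//B3LYP-D3(BJ)/def2-SVP in the gas phase. The low modes come after that, and I have a 33.2 kcal/mol barrier above the separated molecules, in free energy (low modes after Grimme, 1 atm) at ωB97M-V/def2-TZVP//B3LYP-D3(BJ)/def2-SVP in the gas phase.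

The standard state says at what concentration each dissolved species is taken when its free energy is quoted. Switching it, I get a 30.7 kcal/mol barrier above the separated molecules, in free energy (harmonic, 1 M) at ωB97M-V/def2-TZVP//B3LYP-D3(BJ)/def2-SVP in the gas phase. With the low modes treated again, I get a 31.3 kcal/mol barrier above the separated molecules, in free energy (low modes after Grimme, 1 M) at ωB97M-V/def2-TZVP//B3LYP-D3(BJ)/def2-SVP in the gas phase.

Now I hold the geometries fixed and change the method. One set of structures, the saddle point and the minima on both sides as optimised at B3LYP-D3(BJ)/def2-SVP, gives a barrier in electronic energy above the separated molecules in the gas phase of 10.7 kcal/mol at B3LYP-D3(BJ)/def2-SVP, 22.2 kcal/mol at B3LYP/6-31G(d), 8.9 kcal/mol at PBE0-D3(BJ)/def2-SVP, 12.1 kcal/mol at PBE0-D3(BJ)/def2-TZVP and 17.2 kcal/mol at ωB97M-V/def2-TZVP. I go through the comparisons one at a time. Set against B3LYP-D3(BJ)/def2-SVP, B3LYP/6-31G(d)//B3LYP-D3(BJ)/def2-SVP raises the barrier, counted from the separated molecules, by 11.5 kcal/mol; both barriers are in electronic energy in the gas phase. The next comparison changes the functional and keeps the basis. Set against B3LYP-D3(BJ)/def2-SVP, PBE0-D3(BJ)/def2-SVP//B3LYP-D3(BJ)/def2-SVP lowers the barrier, counted from the separated molecules, by 1.8 kcal/mol; both barriers are in electronic energy in the gas phase. The last one enlarges the basis as well. Set against B3LYP-D3(BJ)/def2-SVP, PBE0-D3(BJ)/def2-TZVP//B3LYP-D3(BJ)/def2-SVP raises the barrier, counted from the separated molecules, by 1.4 kcal/mol; both barriers are in electronic energy in the gas phase.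

Where does the step lead? I find a reaction energy that comes to -37.2 kcal/mol between the minima at the two ends of the path, in electronic energy at ωB97M-V/def2-TZVP//B3LYP-D3(BJ)/def2-SVP in the gas phase. I also note a reaction energy that comes to -30.9 kcal/mol between the minima at the two ends of the path, in electronic energy at B3LYP-D3(BJ)/def2-SVP in the gas phase. The two sides show a reaction energy that comes to -48.5 kcal/mol between the separate, relaxed molecules of the two sides, in electronic energy at ωB97M-V/def2-TZVP//B3LYP-D3(BJ)/def2-SVP in the gas phase. The blind forecast of -31.0 kcal/mol for the reaction energy in electronic energy between the separate, relaxed molecules of the two sides at ωB97M-V/def2-TZVP//B3LYP-D3(BJ)/def2-SVP in the gas phase lies 17.5 kcal/mol over the calculated value.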